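`CC(=O)/[CH:3]=[N+:2](/C)[O-:4].CO[C:8]#[CH:5]>>CO[C:8]1=[CH:5][O:4][N:2](C)[C@@H:3]1C(C)=O`

`CC(=O)/[CH:3]=[N+:2](/C)[O-:4].CC[C:8]#[CH:5]>>CC[C:8]1=[CH:5][O:4][N:2](C)[C@@H:3]1C(C)=O`

Read from left to right, both reactions drawn here are of one class: each is a 1,3-dipolar cycloaddition of a nitrone to an alkyne.

The nitrone is the same in both reactions: C3 carries one hydrogen and an acetyl group and is double-bonded to N2, and N2 carries a methyl group and O4. N2 has the formal plus charge, O4 the formal minus charge. The partner in both is a terminal alkyne, with its hydrogen on C5 and a triple bond between C5 and C8. Two bonds form in each reaction: C3-C8 and O4-C5. C3-N2 drops to a single bond and C8-C5 drops to a double bond, and nothing comes off either molecule. In the methoxy member, C8 carries a methoxy group, joined through its oxygen. In the ethyl member, C8 carries an ethyl group, joined through its methylene carbon. That is the one change between the two, and it sits directly on C8, an atom that gains a bond. Each product is a ring of five atoms, running N2, O4, C5, C8, C3, with a double bond between C5 and C8. C3 is a stereocentre bearing the acetyl group, N2 keeps its methyl group, and the methoxy or ethyl group stays on C8.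

The kind of energy and the medium stay the same throughout: electronic energy, in the gas phase; a gap is called only where it is larger than 1.0 kcal/mol; the geometries come from B3LYP-D3(BJ)/def2-SVP for both levels; the two barriers have the same kind of zero: the separated molecules.

The barriers at B3LYP/def2-SVP are 17.1 kcal/mol for the methoxy member and 16.8 kcal/mol for the ethyl member: 0.3 kcal/mol apart, and so too close to call.

At B3LYP-D3(BJ)/def2-SVP one finds a barrier of 9.9 kcal/mol for the methoxy member and of 8.6 kcal/mol for the ethyl member; between the two lies a gap of 1.3 kcal/mol, the ethyl member being the lower.

The methoxy member's barrier moves by -7.2 kcal/mol from B3LYP/def2-SVP to B3LYP-D3(BJ)/def2-SVP, the ethyl member's by -8.2 kcal/mol; the gap, the ethyl member's barrier less the methoxy member's, goes from -0.3 kcal/mol to -1.3 kcal/mol: a move of 1.0 kcal/mol.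

Across 334 counted pairs of 339 reactions in this class, the median size of a barrier's move is 7.4 kcal/mol, that of a gap's move 0.6 kcal/mol; 1.1 kcal/mol or less is the move of eight gaps in ten; of the 221 pairs whose gap is called at B3LYP/def2-SVP, the order at B3LYP-D3(BJ)/def2-SVP is the same in 190, the reverse in 2 and too close to call in 29; the count takes in this pair too.

Where a further pair of the class comes in, what the gap is at B3LYP/def2-SVP serves as the estimate at B3LYP-D3(BJ)/def2-SVP, and eight of ten stay within 1.1 kcal/mol of that; a barrier by itself moves by 7.4 kcal/mol in the median, at least twice as far as a gap (0.6 kcal/mol); none of these numbers says how accurate either level is.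

This pair's own move of the gap, 1.0 kcal/mol, lies within the 1.1 kcal/mol that covers eight cases of ten; and an order that cannot be called at B3LYP/def2-SVP is called at B3LYP-D3(BJ)/def2-SVP: the lower barrier is the ethyl member's.

How often such an estimate holds was counted on some computed cases of the class; for further cases it may hold less often.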